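Look at the reaction as drawn, `C[C@@H:1]1[CH:6]=[C:5](c2ccncc2)[CH2:7][N:2]=[N:9]1>>C/[CH:1]=[CH:6]/[C:5](c1ccncc1)=[CH2:7].[N:2]#[N:9]`, and ask which groups sit on or next to the reacting atoms. C1 carries a methyl group and is bonded to N9. C7 is a methylene carbon bonded to N2. Between these two carbons lie C6 and C5, joined by a double bond, and C5 carries a pyridine ring through the ring carbon opposite that ring's nitrogen. Count round the left-hand ring and you get six atoms.

What has to change? C1-N9 breaks and C7-N2 breaks, and N2-N9 becomes the triple bond of dinitrogen. C1-C6 rises to a double bond, C5-C7 rises to a double bond, and C6-C5 drops to a single bond. The step drawn here, read from left to right, is a retro-Diels-Alder loss of dinitrogen from a 3,6-dihydropyridazine to a diene.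

The saddle point and the minima on both sides were optimised at B3LYP-D3(BJ)/def2-SVP, and every other level you meet here is a single point on those structures. So what are your questions? How high is the barrier at that level? What does each other level give for the same structures? And how far does each number stand from the first one?

You need the ground rules before any number: barriers are counted from the reactant at its lowest located minimum; unless something else is named they are given in electronic energy, in the gas phase, at B3LYP-D3(BJ)/def2-SVP. Start with the level that produced the structures, which gives a barrier of 9.3 kcal/mol in electronic energy above the reactant at its lowest located minimum at B3LYP-D3(BJ)/def2-SVP in the gas phase. Now the single points. The first one returns a barrier of 8.4 kcal/mol in electronic energy above the reactant at its lowest located minimum at B3LYP/6-31G(d)//B3LYP-D3(BJ)/def2-SVP in the gas phase. Change the basis set and you read a barrier of 9.2 kcal/mol in electronic energy above the reactant at its lowest located minimum at B3LYP/def2-SVP//B3LYP-D3(BJ)/def2-SVP in the gas phase. The third single point gives a barrier of 8.4 kcal/mol in electronic energy above the reactant at its lowest located minimum at B3LYP-D3(BJ)/6-31G(d)//B3LYP-D3(BJ)/def2-SVP in the gas phase. Then you come to a barrier of 13.0 kcal/mol in electronic energy above the reactant at its lowest located minimum at PBE0-D3(BJ)/def2-SVP//B3LYP-D3(BJ)/def2-SVP in the gas phase. The last level in your list yields a barrier of 12.4 kcal/mol in electronic energy above the reactant at its lowest located minimum at ωB97M-V/def2-TZVP//B3LYP-D3(BJ)/def2-SVP in the gas phase.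

What about the two ends of the step, with the diene and dinitrogen apart? The level of the structures gives a -30.5 kcal/mol reaction energy in electronic energy between the separate, relaxed molecules of the two sides at B3LYP-D3(BJ)/def2-SVP in the gas phase. The first single point has a -33.6 kcal/mol reaction energy in electronic energy between the separate, relaxed molecules of the two sides at B3LYP/6-31G(d)//B3LYP-D3(BJ)/def2-SVP in the gas phase. Next comes a -34.5 kcal/mol reaction energy in electronic energy between the separate, relaxed molecules of the two sides at B3LYP/def2-SVP//B3LYP-D3(BJ)/def2-SVP in the gas phase. The third entry is a -29.7 kcal/mol reaction energy in electronic energy between the separate, relaxed molecules of the two sides at B3LYP-D3(BJ)/6-31G(d)//B3LYP-D3(BJ)/def2-SVP in the gas phase. After it you find a -22.9 kcal/mol reaction energy in electronic energy between the separate, relaxed molecules of the two sides at PBE0-D3(BJ)/def2-SVP//B3LYP-D3(BJ)/def2-SVP in the gas phase. The list closes with a -35.7 kcal/mol reaction energy in electronic energy between the separate, relaxed molecules of the two sides at ωB97M-V/def2-TZVP//B3LYP-D3(BJ)/def2-SVP in the gas phase.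

Back to the barrier, then: how far does each single point stand from the starting number? Take the levels in the same order. For the first, going from B3LYP-D3(BJ)/def2-SVP to B3LYP/6-31G(d)//B3LYP-D3(BJ)/def2-SVP, in electronic energy in the gas phase, moves the barrier, counted from the reactant at its lowest located minimum, by 0.9 kcal/mol, which counts as about the same. For the second, going from B3LYP-D3(BJ)/def2-SVP to B3LYP/def2-SVP//B3LYP-D3(BJ)/def2-SVP, in electronic energy in the gas phase, moves the barrier, counted from the reactant at its lowest located minimum, by 0.1 kcal/mol, which counts as about the same. For the third, going from B3LYP-D3(BJ)/def2-SVP to B3LYP-D3(BJ)/6-31G(d)//B3LYP-D3(BJ)/def2-SVP, in electronic energy in the gas phase, moves the barrier, counted from the reactant at its lowest located minimum, by 0.8 kcal/mol, which counts as about the same. For the fourth, going from B3LYP-D3(BJ)/def2-SVP to PBE0-D3(BJ)/def2-SVP//B3LYP-D3(BJ)/def2-SVP, in electronic energy in the gas phase, raises the barrier, counted from the reactant at its lowest located minimum, by 3.7 kcal/mol. And for the fifth, going from B3LYP-D3(BJ)/def2-SVP to ωB97M-V/def2-TZVP//B3LYP-D3(BJ)/def2-SVP, in electronic energy in the gas phase, raises the barrier, counted from the reactant at its lowest located minimum, by 3.2 kcal/mol.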